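The bonds at issue in `N#C[C:11]1=[C:6](C#N)[C@@:9]2(c3ccc(Br)cc3)[CH:2]=[CH:5][C@@H:3]1[CH2:1][CH2:7]2>>N#C[c:11]1[c:6](C#N)[c:9](-c2ccc(Br)cc2)[cH:2][cH:5][cH:3]1.[CH2:1]=[CH2:7]` are C9-C7 and C3-C1: both break, and no pair of atoms unbonded in the reactant ends up bonded. C9 carries the bromophenyl group and C3 a hydrogen, and these two carbons are the bridgeheads of the bicycle. Three bridges join them. One runs through C6 and C11, each bearing a cyano group, with C6-C11 drawn double. A second runs through C2 and C5, with C5-C2 drawn double. The third is the saturated pair C1 and C7. With C9-C7 and C3-C1 broken, C1-C7 rises to a double bond and leaves as `C=C`, while the six atoms C9, C6, C11, C3, C5 and C2 remain as the central ring of `N#Cc1cccc(-c2ccc(Br)cc2)c1C#N`.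

As drawn, from left to right, this step is a retro-Diels-Alder loss of an alkene from a bicyclooctadiene to an arene.

The saddle point of this step and the minima on both sides were optimised at B3LYP-D3(BJ)/def2-SVP, and every other level here is a single point on those structures. How high is the barrier to losing C1 and C7 from the bicycle? How far does that number differ from one level to the next? And what does each level give for the balance between the two sides?

Unless something else is named, an energy here is an electronic energy at B3LYP-D3(BJ)/def2-SVP in the gas phase, and a barrier is counted from the reactant at its lowest located minimum. For the level of the geometry, the calculation finds a barrier in electronic energy above the reactant at its lowest located minimum at B3LYP-D3(BJ)/def2-SVP in the gas phase that comes to 28.2 kcal/mol. Three single points come next. The one that differs in basis set alone returns a barrier in electronic energy above the reactant at its lowest located minimum at B3LYP-D3(BJ)/6-31G(d)//B3LYP-D3(BJ)/def2-SVP in the gas phase that comes to 27.8 kcal/mol. With that basis set kept and another functional in place, the second yields a barrier in electronic energy above the reactant at its lowest located minimum at M06-2X/6-31G(d)//B3LYP-D3(BJ)/def2-SVP in the gas phase that comes to 33.6 kcal/mol. The third differs in both functional and basis set, and it comes out with a barrier in electronic energy above the reactant at its lowest located minimum at PBE0-D3(BJ)/def2-TZVP//B3LYP-D3(BJ)/def2-SVP in the gas phase that comes to 32.2 kcal/mol.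

The same four levels also give an energy for the two sides of the step, with `N#CC1=C(C#N)[C@@]2(c3ccc(Br)cc3)C=C[C@@H]1CC2` on one side and `N#Cc1cccc(-c2ccc(Br)cc2)c1C#N` and `C=C` on the other, each molecule taken separately. The level of the geometry arrives at a reaction energy of -0.7 kcal/mol in electronic energy between the separate, relaxed molecules of the two sides at B3LYP-D3(BJ)/def2-SVP in the gas phase. The single points, in the same sequence, return a reaction energy of -0.9 kcal/mol in electronic energy between the separate, relaxed molecules of the two sides at B3LYP-D3(BJ)/6-31G(d)//B3LYP-D3(BJ)/def2-SVP in the gas phase, then a reaction energy of 4.4 kcal/mol in electronic energy between the separate, relaxed molecules of the two sides at M06-2X/6-31G(d)//B3LYP-D3(BJ)/def2-SVP in the gas phase. The last of them gives a reaction energy of 4.8 kcal/mol in electronic energy between the separate, relaxed molecules of the two sides at PBE0-D3(BJ)/def2-TZVP//B3LYP-D3(BJ)/def2-SVP in the gas phase.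

That leaves the barrier at each single point, set beside the barrier at the level of the geometry, and the sequence stays as it was. For the single point with the other basis set, set against B3LYP-D3(BJ)/def2-SVP, B3LYP-D3(BJ)/6-31G(d)//B3LYP-D3(BJ)/def2-SVP moves the barrier, counted from the reactant at its lowest located minimum, by 0.3 kcal/mol, which counts as about the same, both in electronic energy in the gas phase. For the single point with the other functional, set against B3LYP-D3(BJ)/def2-SVP, M06-2X/6-31G(d)//B3LYP-D3(BJ)/def2-SVP raises the barrier, counted from the reactant at its lowest located minimum, by 5.5 kcal/mol, both in electronic energy in the gas phase. For the third single point, set against B3LYP-D3(BJ)/def2-SVP, PBE0-D3(BJ)/def2-TZVP//B3LYP-D3(BJ)/def2-SVP raises the barrier, counted from the reactant at its lowest located minimum, by 4.0 kcal/mol, both in electronic energy in the gas phase.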